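Student: If I quote a barrier for this acyl shift, how far does the number depend on the level at which I take it?

Tutor: Let us begin with the molecule itself, `N[CH:5]([N:1]=[O:8])[CH:9]=O`. The central carbon C5 carries three groups besides its hydrogen: an amino group, the nitroso group through N1, and the formyl group through C9. N1 is doubly bonded to O8, and C9 is the carbon of the aldehyde. In the product, `N/[CH:5]=[N+:1](\[O-:8])[CH:9]=O`, the formyl group is found on nitrogen. So C5-C9 breaks and C9-N1 forms, which means that the formyl carbon passes from C5 to the atom next door. The rest can be read from the drawing as well. C5-N1 rises to a double bond, and N1-O8 drops to a single bond, leaving a formal positive charge on N1 and a formal negative charge on O8. The amino group stays on C5 throughout.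

At the saddle point the reacting atoms C5, N1 and C9 form a ring of three atoms, with the migrating carbon held between the atom it leaves and the atom it joins.

Now to your question. A word on conventions comes before any energy: the level is B3LYP-D3(BJ)/def2-SVP in the gas phase and the energies are given in electronic energy, unless something else is named; a barrier is counted from the minimum at the reactant end of the path. The saddle point and the minima on both sides were optimised there, and every other level is a single point on those geometries. What is open, then? What does the dispersion term do to the barrier? What does each of the two other levels with the other basis set do to it? And how high is the barrier at each level?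

Take the dispersion term to begin with: at B3LYP-D3(BJ)/def2-SVP, in electronic energy, the D3(BJ) dispersion term moves the barrier, counted from the minimum at the reactant end of the path, by 0.2 kcal/mol, which counts as about the same. Now we turn to the change of level. Going from B3LYP-D3(BJ)/def2-SVP to M06-2X/def2-TZVP//B3LYP-D3(BJ)/def2-SVP, in electronic energy in the gas phase, raises the barrier, counted from the minimum at the reactant end of the path, by 2.7 kcal/mol. Then the remaining level: going from B3LYP-D3(BJ)/def2-SVP to ωB97M-V/def2-TZVP//B3LYP-D3(BJ)/def2-SVP, in electronic energy in the gas phase, raises the barrier, counted from the minimum at the reactant end of the path, by 4.1 kcal/mol.

With the shifts in hand, the barriers themselves can be set side by side in the same order, and whichever one you quote, quote its level with it: on the geometries optimised at B3LYP-D3(BJ)/def2-SVP, the saddle point's and those of the minima on both sides, the barrier in electronic energy above the minimum at the reactant end of the path in the gas phase comes to 16.3 kcal/mol at B3LYP-D3(BJ)/def2-SVP, 16.1 kcal/mol at B3LYP/def2-SVP, 19.0 kcal/mol at M06-2X/def2-TZVP and 20.3 kcal/mol at ωB97M-V/def2-TZVP.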